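`[H]/N=[C:3](\N)[N:8](N)N/[CH:4]=[N:1]\C`

Notes to self on this one. C3 carries an imine nitrogen and an amino group, and it is bonded to N8. N8 carries an amino group of its own plus a further nitrogen with one hydrogen, and that nitrogen is bonded to C4. C4 has one hydrogen and a double bond to N1, and N1 carries the methyl group. The reaction as drawn: `[H]/N=[C:3](\N)[N:8](N)N/[CH:4]=[N:1]\C>>[H]/N=[C:3](\N)[N:1](C)[CH:4]1N[N:8]1N`. Two bonds form, N8-C4 and C3-N1. N8-C3 breaks, and C4-N1 drops to a single bond. The product holds a three-membered ring of C4, N8 and the nitrogen linking them, and N1 now carries C3 and the methyl group. At the transition state the reacting atoms form a ring of four atoms: N8, C3, N1 and C4.

From these structures the forecaster reasoned that the lone pair on N1 would swing in toward C3. It thought that this attack would be the driving event and that N8 folding back onto C4 would be the response. It expected C3-N1 to change before N8-C4. The forecaster thought the two changes would be staggered, which would make a path in two stages through one saddle. The forecaster judged that the new ring would be costly to build and that the step would be strongly uphill. It expected the transition state to resemble that product and to lie late on the path. The forecaster reasoned that the barrier would come from moving C3 between nitrogens while building the ring and losing the conjugation at C3.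

Now the path. What follows is electronic energy at B3LYP-D3(BJ)/def2-SVP in the gas phase wherever nothing else is named, with each barrier counted from the minimum at the reactant end of the path. The bond orders are of Wiberg's kind, in the IAO basis. Watch N8-C4 and C3-N1: at 1% of the stretch of the path in which the bonds change the electronic energy at B3LYP-D3(BJ)/def2-SVP in the gas phase is 32.5 kcal/mol above the minimum at the reactant end of the path, with N8-C4 at 2.02 Å (bond order 0.11), C3-N1 at 2.86 Å (0.00), N8-C3 at 1.41 Å (1.00).

Where does the transition state lie? The transition state comes at 49% of the stretch of the path in which the bonds change. At the saddle, keep N8-C3 in view as well: at 49% of the stretch of the path in which the bonds change the electronic energy at B3LYP-D3(BJ)/def2-SVP in the gas phase is 70.2 kcal/mol above the minimum at the reactant end of the path, with N8-C4 at 1.46 Å (bond order 0.85), C3-N1 at 1.92 Å (0.44), N8-C3 at 1.58 Å (0.72). At 49% of that stretch the path is not yet at its end: the energy there lies 59.0 kcal/mol above the minimum at the product end of the path. The step carries a reaction energy of 11.2 kcal/mol in electronic energy between the minima at the two ends of the path at B3LYP-D3(BJ)/def2-SVP in the gas phase.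

How high is the climb? It comes out as a barrier of 70.2 kcal/mol in electronic energy above the minimum at the reactant end of the path at B3LYP-D3(BJ)/def2-SVP in the gas phase. Beside it stands a barrier of 67.0 kcal/mol in electronic energy above the minimum at the reactant end of the path at ωB97M-V/def2-TZVP//B3LYP-D3(BJ)/def2-SVP in the gas phase. On the height of that climb, the blind forecast of 45.0 kcal/mol for the barrier in electronic energy above the minimum at the reactant end of the path at B3LYP-D3(BJ)/def2-SVP in the gas phase was 25.2 kcal/mol too low. The blind forecast that the transition state would be late does not hold: judged by how far the bond changes have come, the transition state is central.

Do the bonds change together or one after the other? The forecast that C3-N1 would change before N8-C4 along the path does not hold: along the path N8-C4 changes before C3-N1. Bond by bond, N8-C4 reaches half of its change at 24% of the stretch of the path in which the bonds change, C3-N1 reaches half of its change at 54% of that stretch, and N8-C3 reaches half of its change at 63% of that stretch. As for the shape of the whole path, the blind forecast that the path would run in two stages does not hold: the path runs in one stage.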